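`N#CC[N:8]=[N+:7]=[N-:3].COC[CH:4]=[CH2:6]`

Notes to self on the azide plus allyl ether step. Bonds to make: N8-C4 forms and N3-C6 forms. No bond is drawn as broken outright. C4-C6 drops to a single bond, and N7-N8 drops to a single bond, as the drawings of both sides show.

The whole thing, labelled: `N#CC[N:8]=[N+:7]=[N-:3].COC[CH:4]=[CH2:6]>>COC[C@H:4]1[N:8](CC#N)[N:7]=[N:3][CH2:6]1`. The azide is `N#CC[N:8]=[N+:7]=[N-:3]`; N8 carries the cyanomethyl group, N7 is the central nitrogen with the formal positive charge, N3 is the terminal one with the formal negative charge. The alkene is `COC[CH:4]=[CH2:6]`; C4 carries the methoxymethyl group and C6 is the unsubstituted methylene end. In this regiochemistry the substituted nitrogen N8 goes to the substituted carbon C4. The product `COC[C@@H:4]1[CH2:6][N:3]=[N:7][N:8]1CC#N` has no formal charges left, and C4 is a stereocentre in it. At the saddle point the reacting atoms N8, N7, N3, C6 and C4 form a ring of five atoms.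

What I want out of this: how high is the barrier, and how far does the number depend on the level that is named with it? Which number belongs to which level? Conventions before any energy: the level is B3LYP-D3(BJ)/def2-SVP in the gas phase and the energies are given in electronic energy, unless something else is named; a barrier is counted from the separated molecules. The saddle point and the minima were optimised there; the other levels are single points on those structures.

Barriers, same functional without the dispersion term, then the other basis set, then the other functional: with the saddle point and the minima on both sides kept as optimised at B3LYP-D3(BJ)/def2-SVP, the barrier in electronic energy above the separated molecules in the gas phase comes to 6.6 kcal/mol at B3LYP-D3(BJ)/def2-SVP, 14.9 kcal/mol at B3LYP/def2-SVP, 4.9 kcal/mol at B3LYP-D3(BJ)/6-31G(d) and 6.9 kcal/mol at PBE0-D3(BJ)/def2-SVP.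

Reaction energies get their own paragraph. The geometry's own level yields a reaction energy in electronic energy between the separate, relaxed molecules of the two sides at B3LYP-D3(BJ)/def2-SVP in the gas phase that comes to -35.4 kcal/mol. Leaving out the dispersion term, the computed value is a reaction energy in electronic energy between the separate, relaxed molecules of the two sides at B3LYP/def2-SVP//B3LYP-D3(BJ)/def2-SVP in the gas phase that comes to -27.4 kcal/mol. Next comes a reaction energy in electronic energy between the separate, relaxed molecules of the two sides at B3LYP-D3(BJ)/6-31G(d)//B3LYP-D3(BJ)/def2-SVP in the gas phase that comes to -37.5 kcal/mol. The remaining entry is a reaction energy in electronic energy between the separate, relaxed molecules of the two sides at PBE0-D3(BJ)/def2-SVP//B3LYP-D3(BJ)/def2-SVP in the gas phase that comes to -42.7 kcal/mol.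

Now the shifts against the geometry's own level, same order. On the dispersion term: at B3LYP-D3(BJ)/def2-SVP, in electronic energy, the D3(BJ) dispersion term lowers the barrier, counted from the separated molecules, by 8.3 kcal/mol. For the basis set change, going from B3LYP-D3(BJ)/def2-SVP to B3LYP-D3(BJ)/6-31G(d)//B3LYP-D3(BJ)/def2-SVP, in electronic energy in the gas phase, lowers the barrier, counted from the separated molecules, by 1.7 kcal/mol. For the change of functional, going from B3LYP-D3(BJ)/def2-SVP to PBE0-D3(BJ)/def2-SVP//B3LYP-D3(BJ)/def2-SVP, in electronic energy in the gas phase, moves the barrier, counted from the separated molecules, by 0.3 kcal/mol, which counts as about the same.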